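Let us start with the bonds in the step on the board: `C[C-:9]([CH:8]=[CH2:6])[N+:1]#[C:2]c1ccc(C#N)cc1>>C[C:9]1=[CH:8][CH2:6][C:2](c2ccc(C#N)cc2)=[N:1]1`. One bond has to be made, C2-C6, and no bond has to be broken outright. N1-C2 drops from a triple to a double bond, C8-C6 drops to a single bond and C9-C8 rises to a double bond. The chain C2, N1, C9, C8, C6 holds five atoms, and the new bond closes them into a five-membered ring. The reactant carries a formal minus charge on C9 and a formal plus charge on N1; the product carries no formal charges. C9 keeps its methyl group, and C2 keeps its para-cyanophenyl group throughout. The step drawn here, read from left to right, is a 1,5-electrocyclisation of a C-vinyl nitrile ylide.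

We have one saddle point for this step, and we want its height above the reactant. Its geometry, and the minima on both sides, come from an optimisation at B3LYP-D3(BJ)/def2-SVP. The setting, unless another is named: electronic energy, B3LYP-D3(BJ)/def2-SVP, the gas phase, with a barrier measured from the reactant at its lowest located minimum. We then take two further levels as single points on those same structures: M06-2X/def2-TZVP and ωB97X-D/def2-TZVP. What does each of them do to the barrier? And how high is that barrier at each level?

Let us take the levels one at a time, in that order. With B3LYP-D3(BJ)/def2-SVP as the reference, M06-2X/def2-TZVP//B3LYP-D3(BJ)/def2-SVP moves the barrier, counted from the reactant at its lowest located minimum, by no more than 0.8 kcal/mol, in electronic energy in the gas phase: the two values count as about the same. Now the second of the two. With B3LYP-D3(BJ)/def2-SVP as the reference, ωB97X-D/def2-TZVP//B3LYP-D3(BJ)/def2-SVP moves the barrier, counted from the reactant at its lowest located minimum, by no more than 0.6 kcal/mol, in electronic energy in the gas phase: the two values count as about the same.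

Now we can write the barriers themselves on the board. With the saddle point and the minima on both sides kept as optimised at B3LYP-D3(BJ)/def2-SVP, the barrier in electronic energy above the reactant at its lowest located minimum in the gas phase comes to 11.6 kcal/mol at B3LYP-D3(BJ)/def2-SVP, 12.4 kcal/mol at M06-2X/def2-TZVP and 11.0 kcal/mol at ωB97X-D/def2-TZVP.

Then we turn to the other end of the path. What energy separates `C=C[C-](C)[N+]#Cc1ccc(C#N)cc1` from `CC1=CCC(c2ccc(C#N)cc2)=N1`? The ring closure comes with a reaction energy of -44.7 kcal/mol at B3LYP-D3(BJ)/def2-SVP in the gas phase, in electronic energy, between the reactant and the product, each at its lowest located minimum. Next on the board goes a reaction energy of -49.3 kcal/mol at M06-2X/def2-TZVP//B3LYP-D3(BJ)/def2-SVP in the gas phase, in electronic energy, between the reactant and the product, each at its lowest located minimum. The third entry in our column is a reaction energy of -51.0 kcal/mol at ωB97X-D/def2-TZVP//B3LYP-D3(BJ)/def2-SVP in the gas phase, in electronic energy, between the reactant and the product, each at its lowest located minimum.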